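`CC[C@@:2]1(F)[CH:7]=[CH:1][C:3]1=O`

The bond that has to be broken is C3-C2, the ring bond between the carbonyl carbon and the carbon that carries fluorine and the ethyl group. No bond forms between atoms that were unconnected; the remaining changes concern bonds already present. C3-C1 rises to a double bond, C7-C2 rises to a double bond, and C1-C7 drops to a single bond. The reactant `CC[C@@:2]1(F)[CH:7]=[CH:1][C:3]1=O` is a four-membered ring, and the product `CC/[C:2](F)=[CH:7]/[CH:1]=[C:3]=O` is an open chain that ends in the carbon-oxygen double bond at C3. As drawn, from left to right, this step is an electrocyclic ring opening of a cyclobutenone to a vinylketene.

How high is the barrier of this step, and what does that one number stand for? If the saddle point and the minima on both sides stay exactly as they are, and only the method that assigns their energies is exchanged, what number comes out each time? In which direction does the number move from the value of the method that produced the geometries, and by how much?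

Any height needs a stated convention. What follows is electronic energy at ωB97M-V/def2-TZVP on geometries from B3LYP-D3(BJ)/def2-SVP in the gas phase wherever nothing else is named, with each barrier counted from the reactant at its lowest located minimum. For the cleavage of C3-C2 the calculation gives a barrier in electronic energy above the reactant at its lowest located minimum at ωB97M-V/def2-TZVP//B3LYP-D3(BJ)/def2-SVP in the gas phase that comes to 37.5 kcal/mol. The same structures can then carry other energies. With the saddle point and the minima on both sides kept as optimised at B3LYP-D3(BJ)/def2-SVP, the barrier in electronic energy above the reactant at its lowest located minimum in the gas phase comes to 33.7 kcal/mol at B3LYP-D3(BJ)/def2-SVP, 38.4 kcal/mol at ωB97X-D/6-311+G(d,p), 37.6 kcal/mol at ωB97X-D/def2-TZVP and 37.5 kcal/mol at ωB97M-V/def2-TZVP. The value from the method that produced the geometries now serves as the reference for each comparison. Against that reference, going from B3LYP-D3(BJ)/def2-SVP to ωB97X-D/6-311+G(d,p)//B3LYP-D3(BJ)/def2-SVP, in electronic energy in the gas phase, raises the barrier, counted from the reactant at its lowest located minimum, by 4.6 kcal/mol. The second comparison keeps the same reference, and going from B3LYP-D3(BJ)/def2-SVP to ωB97X-D/def2-TZVP//B3LYP-D3(BJ)/def2-SVP, in electronic energy in the gas phase, raises the barrier, counted from the reactant at its lowest located minimum, by 3.9 kcal/mol.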